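A: Start from the drawn reactant, `C=[C:3](C[C:1](O)=[O:9])[CH:5](O)[OH:4]`. C3 is an alkene carbon that carries a terminal methylene. One neighbour of C3 is C5, which bears two hydroxyl groups, one of them O4 with H4. The other neighbour is a methylene group that leads to the acid carbon C1, whose carbonyl oxygen is O9.

B: And the products?

A: `O[CH:5]=[O:4]` and `C=[C:3]1C[C:1]1(O)[OH:9]`. C5 leaves with its two oxygens, so C5-C3 breaks. C3 is then joined to C1, so C1-C3 forms and closes a three-membered ring as drawn.

B: What about the hydrogen?

A: O4-H4 breaks and O9-H4 forms. C5-O4 rises to a double bond, and C1-O9 drops to a single bond. At the saddle point the reacting atoms form a ring of six atoms.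

B: Where were the structures optimised?

A: The saddle point and the minima on both sides were optimised at B3LYP-D3(BJ)/def2-SVP in the gas phase. The other levels are single points on those geometries.

B: Then two things are open. How high is the barrier, and how far does the number differ from level to level? State the convention before any energy.

A: Here barriers are counted from the minimum at the reactant end of the path; unless something else is named they are given in electronic energy, in the gas phase, at B3LYP-D3(BJ)/def2-SVP.

B: Begin with the shifts. What does the dispersion term do?

A: In the calculation, at B3LYP-D3(BJ)/def2-SVP, in electronic energy, the D3(BJ) dispersion term moves the barrier, counted from the minimum at the reactant end of the path, by 0.4 kcal/mol, which counts as about the same.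

B: And the remaining level?

A: Going from B3LYP-D3(BJ)/def2-SVP to ωB97M-V/def2-TZVP//B3LYP-D3(BJ)/def2-SVP, in electronic energy in the gas phase, raises the barrier, counted from the minimum at the reactant end of the path, by 6.6 kcal/mol.

B: Now the barriers themselves, in that order of levels.

A: For this one saddle point, on the geometries optimised at B3LYP-D3(BJ)/def2-SVP, the saddle point's and those of the minima on both sides, the barrier in electronic energy above the minimum at the reactant end of the path in the gas phase comes to 75.4 kcal/mol at B3LYP-D3(BJ)/def2-SVP, 75.8 kcal/mol at B3LYP/def2-SVP and 82.0 kcal/mol at ωB97M-V/def2-TZVP.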